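Take the two bonds that have to be made and broken in `C[SiH:6](C)[CH2:2][C:9](c1ccccc1F)=[O:5]>>C[SiH:6](C)[O:5][C:9](c1ccccc1F)=[CH2:2]`: Si6-O5 and Si6-C2. The step drawn here, read from left to right, is a 1,3-shift of a silyl group from carbon to oxygen. What do you have on the left? A ketone: C9 carries the double bond to O5, and its two carbon partners are the methylene carbon C2 and a benzene ring with a fluorine on the ring position next to the one bonded to C9. Now look at C2. It bears two hydrogens, and its neighbour besides C9 is the silicon Si6, which carries two methyl groups and one hydrogen. And on the right? A silyl enol ether. O5 stands between C9 and Si6: Si6-O5 is the new bond, and Si6-C2 is lost. Which bonds between those atoms change as drawn? C9-O5 drops to a single bond, and C2-C9 rises to a double bond. What is C2 on the product side? A terminal methylene carbon, bonded to C9 and its two hydrogens alone. Count the neighbours of Si6 there as well: two methyl carbons, one hydrogen and O5. Each reaction energy is taken between the reactant and the product, each at its lowest located minimum; electronic energies in the gas phase are used throughout; one set of geometries, optimised at B3LYP-D3(BJ)/def2-SVP, serves both levels. This step's reaction energy is -5.4 kcal/mol at B3LYP-D3(BJ)/def2-SVP and -8.1 kcal/mol at ωB97M-V/def2-TZVP: the reaction energy shifts by -2.7 kcal/mol. Within the class, over 203 counted steps, shifts run from -2.6 kcal/mol to -0.4 kcal/mol in eight cases of ten, with a median of -1.8 kcal/mol; this step, one of those counted, lies under that span. On a further step of the class, its reaction energy at B3LYP-D3(BJ)/def2-SVP less 1.8 kcal/mol stands for the one at ωB97M-V/def2-TZVP, allowing 1.4 kcal/mol, as far as that span reaches from the median; that margin is on the change of level alone. On this step: -5.4 kcal/mol less 1.8 kcal/mol gives -7.2 kcal/mol; the calculation at ωB97M-V/def2-TZVP has -8.1 kcal/mol; the difference, 0.9 kcal/mol, is inside the margin; a step beyond the span's end nearer the median can still lie inside the margin, which is the span's longer side.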